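Look at the board and read this step with me: `C[C:9]1=[CH:4][C@H:7](F)[O:1]1>>C[C:9](/[CH:4]=[CH:7]/F)=[O:1]`. What sits on the reacting atoms? On the left you have a four-membered ring made of O1, C9, C4 and C7. C9 carries a methyl group, C4 carries one hydrogen, and C7 carries a hydrogen and the fluorine. C7 has four different neighbours, so it is a stereocentre. On the right the ring is gone: C9 is a ketone carbon with its methyl group, and the fluorine stands on C7 at the end of a chain, drawn trans to C9 across C4-C7. Which bonds have to change? O1-C7 breaks. O1-C9 rises to a double bond. C4-C7 rises to a double bond, and C9-C4 drops to a single bond. The step drawn here, read from left to right, is a four-electron ring opening of a 2H-oxete.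

You cannot read the height of the saddle point off the drawing, so two questions stay open. How high is the barrier on the way from left to right? And how far does that number differ from level to level? The saddle point and the minima on both sides were optimised at one level, B3LYP-D3(BJ)/def2-SVP; every other level you meet here is a single point on those geometries. The level is B3LYP-D3(BJ)/def2-SVP in the gas phase and the energies are given in electronic energy, unless something else is named; a barrier is counted from the reactant at its lowest located minimum.

Take the shifts before the barriers themselves. Begin with the basis set, keeping the functional: going from B3LYP-D3(BJ)/def2-SVP to B3LYP-D3(BJ)/def2-TZVP//B3LYP-D3(BJ)/def2-SVP, in electronic energy in the gas phase, lowers the barrier, counted from the reactant at its lowest located minimum, by 1.4 kcal/mol. Now change the functional and stay with that basis set: going from B3LYP-D3(BJ)/def2-SVP to PBE0-D3(BJ)/def2-TZVP//B3LYP-D3(BJ)/def2-SVP, in electronic energy in the gas phase, raises the barrier, counted from the reactant at its lowest located minimum, by 2.2 kcal/mol. Next comes a level on the basis set of the geometry: going from B3LYP-D3(BJ)/def2-SVP to ωB97X-D/def2-SVP//B3LYP-D3(BJ)/def2-SVP, in electronic energy in the gas phase, raises the barrier, counted from the reactant at its lowest located minimum, by 4.2 kcal/mol. Then a level with a basis set of another name: going from B3LYP-D3(BJ)/def2-SVP to M06-2X/6-311+G(d,p)//B3LYP-D3(BJ)/def2-SVP, in electronic energy in the gas phase, raises the barrier, counted from the reactant at its lowest located minimum, by 5.7 kcal/mol.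

So how high is the barrier itself? Take the levels in the same order. For the opening of this ring the calculation finds a barrier in electronic energy above the reactant at its lowest located minimum at B3LYP-D3(BJ)/def2-SVP in the gas phase that comes to 19.7 kcal/mol. The same saddle point carries a barrier in electronic energy above the reactant at its lowest located minimum at B3LYP-D3(BJ)/def2-TZVP//B3LYP-D3(BJ)/def2-SVP in the gas phase that comes to 18.3 kcal/mol. For O1-C7 to break, the molecule passes over a barrier in electronic energy above the reactant at its lowest located minimum at PBE0-D3(BJ)/def2-TZVP//B3LYP-D3(BJ)/def2-SVP in the gas phase that comes to 21.9 kcal/mol. Next stands a barrier in electronic energy above the reactant at its lowest located minimum at ωB97X-D/def2-SVP//B3LYP-D3(BJ)/def2-SVP in the gas phase that comes to 23.8 kcal/mol. The round closes on a barrier in electronic energy above the reactant at its lowest located minimum at M06-2X/6-311+G(d,p)//B3LYP-D3(BJ)/def2-SVP in the gas phase that comes to 25.4 kcal/mol.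

One question remains: how much energy lies between the left side and the right side? The opening of the ring comes with a reaction energy of -24.8 kcal/mol in electronic energy between the separate, relaxed molecules of the two sides at B3LYP-D3(BJ)/def2-SVP in the gas phase. The same pair of structures has a reaction energy of -25.1 kcal/mol in electronic energy between the separate, relaxed molecules of the two sides at B3LYP-D3(BJ)/def2-TZVP//B3LYP-D3(BJ)/def2-SVP in the gas phase. For this ring and this chain you then read a reaction energy of -19.4 kcal/mol in electronic energy between the separate, relaxed molecules of the two sides at PBE0-D3(BJ)/def2-TZVP//B3LYP-D3(BJ)/def2-SVP in the gas phase. Next stands a reaction energy of -21.2 kcal/mol in electronic energy between the separate, relaxed molecules of the two sides at ωB97X-D/def2-SVP//B3LYP-D3(BJ)/def2-SVP in the gas phase. Closing the round, the step carries a reaction energy of -21.1 kcal/mol in electronic energy between the separate, relaxed molecules of the two sides at M06-2X/6-311+G(d,p)//B3LYP-D3(BJ)/def2-SVP in the gas phase.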